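`C[C@@H:6](c1ccc(F)cc1)[CH2:2][O:4][CH:8]=[O:5]`

Bonds to sort out, by label: H6-O5, H6-C6 and C2-O4, all of them in `C[C@@H:6](c1ccc(F)cc1)[CH2:2][O:4][CH:8]=[O:5]>>C[C:6](c1ccc(F)cc1)=[CH2:2].[O:4]=[CH:8][OH:5]`. The step drawn here, read from left to right, is an ester pyrolysis (syn elimination of an acid from a carboxylic or carbonic ester).

Note to self, start with the reactant. `C[C@H:6]([CH2:2][O:4][CH:8]=[O:5])c1ccc(F)cc1` is a formate ester: C8 carries one hydrogen, a double bond to O5 and a single bond to O4, and O4 links on to the methylene carbon C2. C2 is bonded to C6, the stereocentre of the molecule, and C6 bears a methyl group, a para-fluorophenyl group and H6 besides. So the hydrogen that has to travel sits on C6, and its destination is O5, the carbonyl oxygen of the ester.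

Count the changes carefully. Two bonds break: H6-C6 and C2-O4. One new bond forms: H6-O5. Three further bonds change order. C6-C2 rises to a double bond. O4-C8 rises to a double bond. C8-O5 drops to a single bond. At the saddle point the reacting atoms form a ring of six atoms: H6, C6, C2, O4, C8 and O5. The fluorophenyl ring, the methyl group, the two hydrogens on C2 and the hydrogen on C8 stand outside the list of changing bonds.

Two molecules come out. `[CH2:2]=[C:6](C)c1ccc(F)cc1` is an alkene with a new double bond, C2 as its methylene end, and C6 no longer a stereocentre. `[O:4]=[CH:8][OH:5]` is formic acid, with O4 now the carbonyl oxygen and O5 the hydroxyl oxygen bearing H6.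

Counted from the reactant at its lowest located minimum: electronic energies, gas phase, geometries from B3LYP-D3(BJ)/def2-SVP throughout. Between B3LYP-D3(BJ)/def2-SVP and B3LYP-D3(BJ)/def2-TZVP this step's barrier moves by -0.7 kcal/mol: from 49.1 kcal/mol to 48.4 kcal/mol. The class's own record, 95 steps computed alike: a median move of -1.0 kcal/mol, eight of ten from -1.9 kcal/mol to 0.0 kcal/mol: this step lies inside that span. The barrier at B3LYP-D3(BJ)/def2-SVP with the class's median added came within 1.0 kcal/mol of the barrier at B3LYP-D3(BJ)/def2-TZVP in eight of ten or more of these steps: allow for as much on a next step of the class. On this step itself 49.1 kcal/mol with the median added gives 48.1 kcal/mol, 0.3 kcal/mol from the 48.4 kcal/mol at B3LYP-D3(BJ)/def2-TZVP: within that allowance; taken as it is, the barrier at B3LYP-D3(BJ)/def2-SVP misses that at B3LYP-D3(BJ)/def2-TZVP by 0.7 kcal/mol; this step is one of the 95 steps counted.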